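Notes to self, reading the drawing in `COC(=O)c1ccc(-c2ccc[c:5]([N+:7]#[C-:4])c2)cc1>>COC(=O)c1ccc(-c2ccc[c:5]([C:4]#[N:7])c2)cc1`: C5 is a ring carbon carrying the isocyanide group, N7 is the nitrogen on C5, and C4 is the terminal carbon on N7. As drawn, from left to right, this step is a rearrangement of an isocyanide to a nitrile.

The reactant is built from two benzene rings, six carbons each, joined by one single bond. C5 sits on the first of these rings, and its two ring neighbours each carry a hydrogen. Counting round that ring, the carbon bearing the second ring stands meta to C5, with one hydrogen-bearing carbon between them. So no substituent sits directly beside the isocyanide group. The second ring carries a methyl ester group para to the bond between the rings. Neither the ester group nor the bond between the rings changes across the arrow.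

Now the reacting atoms themselves. N7 is drawn with a formal plus charge and has two neighbours, C5 and C4. C4 is drawn with a formal minus charge and has one neighbour, N7, to which it is joined by a triple bond. That carbon-nitrogen triple bond is drawn on both sides of the arrow, and no atom enters or leaves, so reactant and product are isomers. Two bonds change: C5-N7 breaks and C5-C4 forms. What is new in the product is the cyano group on C5: C5 now bears C4, N7 is the terminal atom, and neither carries a formal charge.

Counted from the reactant at its lowest located minimum: electronic energies, gas phase, geometries from B3LYP-D3(BJ)/def2-SVP throughout. This step's barrier reads 42.2 kcal/mol at B3LYP-D3(BJ)/def2-SVP and 39.4 kcal/mol at B3LYP-D3(BJ)/def2-TZVP, a move by -2.8 kcal/mol. Eight of ten of the 192 steps of its class computed alike show a move between -3.4 kcal/mol and -2.5 kcal/mol, with a median of -2.8 kcal/mol: this step lies inside that span. What to allow for on a next step of this class computed alike: 0.6 kcal/mol around the barrier at B3LYP-D3(BJ)/def2-SVP with the class's median added, as in eight of ten or more of these steps. For this step too the sum came within the allowance: 39.4 kcal/mol, 0.0 kcal/mol from its barrier at B3LYP-D3(BJ)/def2-TZVP.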